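In `[CH:8]#[N+:2][S-:6].c1ccc(/[CH:1]=[N:5]/C2CC2)cc1>>c1ccc([C@H:1]2[CH:8]=[N:2][S:6][N:5]2C2CC2)cc1`, two bonds have to be made, C8-C1 and S6-N5. C1-N5 drops to a single bond, and C8-N2, drawn triple on the left, stands as a double bond on the right. Atom C8 of `[CH:8]#[N+:2][S-:6]` meets C1 of `c1ccc(/[CH:1]=[N:5]/C2CC2)cc1`, the imine carbon that bears the phenyl group, and S6 meets N5, the imine nitrogen that bears the cyclopropyl group. The product `C1=NSN(C2CC2)[C@H]1c1ccccc1` carries a ring of five atoms. The step drawn here, read from left to right, is a 1,3-dipolar cycloaddition of a nitrile sulfide to an imine. This way round is one of two ways in which these two partners could add; calculation alone does not settle which way such partners take in an experiment.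

Three questions stand open for this one saddle point. How high is its barrier? From which starting point is that height counted? And how far does the number move with the method and with a continuum medium?

As a convention for what comes next, unless something else is named, barriers are counted from the separated molecules and given in electronic energy, in the gas phase, at ωB97M-V/def2-TZVP//B3LYP-D3(BJ)/def2-SVP. The calculation gives the step a 16.2 kcal/mol barrier above the separated molecules, in electronic energy at ωB97M-V/def2-TZVP//B3LYP-D3(BJ)/def2-SVP in the gas phase. A barrier for two partners has two possible starting points. The two partners also form a complex at the reactant end of the path, a minimum of its own. With that zero, the same saddle point carries a 21.6 kcal/mol barrier above the complex of the two partners, in electronic energy at ωB97M-V/def2-TZVP//B3LYP-D3(BJ)/def2-SVP in the gas phase. How far apart do the two zeros lie? Counted from the complex of the two partners the barrier in electronic energy at B3LYP-D3(BJ)/def2-SVP in the gas phase is 7.0 kcal/mol higher than counted from the separated molecules. One caution: in a basis of this size each partner borrows the other's basis functions once the two are close, which lowers the complex and the transition state by a few kcal/mol against the separated molecules (basis-set superposition).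

The next question concerns the method applied to one set of structures. Five values stand beside each other for this saddle point: on the geometries optimised at B3LYP-D3(BJ)/def2-SVP, the saddle point's and those of the minima on both sides, the barrier in electronic energy above the separated molecules in the gas phase comes to 11.2 kcal/mol at B3LYP-D3(BJ)/def2-SVP, 20.2 kcal/mol at B3LYP/6-31G(d), 11.8 kcal/mol at PBE0-D3(BJ)/def2-TZVP, 17.9 kcal/mol at ωB97X-D/def2-TZVP and 16.2 kcal/mol at ωB97M-V/def2-TZVP. Each of the other levels can then be set against the level of the geometries. With B3LYP-D3(BJ)/def2-SVP as the reference, B3LYP/6-31G(d)//B3LYP-D3(BJ)/def2-SVP gives a barrier, counted from the separated molecules, that is 9.0 kcal/mol higher, in electronic energy in the gas phase. In the same comparison, with B3LYP-D3(BJ)/def2-SVP as the reference, PBE0-D3(BJ)/def2-TZVP//B3LYP-D3(BJ)/def2-SVP moves the barrier, counted from the separated molecules, by no more than 0.6 kcal/mol, in electronic energy in the gas phase: the two values count as about the same. Finally, with B3LYP-D3(BJ)/def2-SVP as the reference, ωB97X-D/def2-TZVP//B3LYP-D3(BJ)/def2-SVP gives a barrier, counted from the separated molecules, that is 6.7 kcal/mol higher, in electronic energy in the gas phase.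

The last thing varied is the medium, with two continuum models for each of two solvents. Going from the gas phase to a conductor-like polarizable continuum model of toluene at B3LYP-D3(BJ)/def2-SVP, in electronic energy, raises the barrier, counted from the separated molecules, by 1.6 kcal/mol, and going from the gas phase to the SMD (solvation model based on density) continuum model of toluene at B3LYP-D3(BJ)/def2-SVP, in electronic energy, raises the barrier, counted from the separated molecules, by 2.4 kcal/mol. For the other solvent, going from the gas phase to a conductor-like polarizable continuum model of acetonitrile at B3LYP-D3(BJ)/def2-SVP, in electronic energy, raises the barrier, counted from the separated molecules, by 3.1 kcal/mol, and going from the gas phase to the SMD (solvation model based on density) continuum model of acetonitrile at B3LYP-D3(BJ)/def2-SVP, in electronic energy, raises the barrier, counted from the separated molecules, by 3.3 kcal/mol.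

Where does the step lead? The step shows a reaction energy that comes to -17.6 kcal/mol between the minima at the two ends of the path, in electronic energy at B3LYP-D3(BJ)/def2-SVP in the gas phase. The path also carries a reaction energy that comes to -29.2 kcal/mol between the minima at the two ends of the path, in electronic energy at ωB97M-V/def2-TZVP//B3LYP-D3(BJ)/def2-SVP in the gas phase.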